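What does "the barrier" mean for the step `C=C/[CH:7]=[CH:6]\[CH:2]=[C:4](\C(=O)OC)[CH2:9]CC>>C=C[CH2:7]/[CH:6]=[CH:2]\[C:4](C(=O)OC)=[CH:9]\CC`, and which numbers can be quoted for its one saddle point?

The bond H9-C7 forms and the bond H9-C9 breaks. H9 starts on C9, a methylene carbon of the propyl chain on C4, and ends on C7, the carbon that carries the vinyl group. Between these two carbons lies the chain C4, C2, C6. Along this chain the drawn double bonds change places: C4-C2 drops to a single bond, C6-C7 drops to a single bond, C9-C4 rises to a double bond and C2-C6 rises to a double bond. The ester group on C4 is drawn unchanged on both sides. As drawn, from left to right, this step is a [1,5]-sigmatropic hydrogen shift.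

Several questions are open. From which starting point is the barrier counted? How high is it from there? What becomes of the number when the same structures are taken to other levels of theory, and when a solvent surrounds them? Where does the step lead?

An energy needs its convention stated. The level is ωB97M-V/def2-TZVP//B3LYP-D3(BJ)/def2-SVP in the gas phase and the energies are given in electronic energy, unless something else is named; a barrier is counted from the reactant at its lowest located minimum. The step faces a barrier in electronic energy above the reactant at its lowest located minimum at ωB97M-V/def2-TZVP//B3LYP-D3(BJ)/def2-SVP in the gas phase that comes to 44.1 kcal/mol.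

A second starting point lies on the path itself, at its reactant end. The saddle point remains one and the same; the zero is what has moved. Here the step carries a barrier in electronic energy above the minimum at the reactant end of the path at ωB97M-V/def2-TZVP//B3LYP-D3(BJ)/def2-SVP in the gas phase that comes to 37.0 kcal/mol.

Next comes the level of theory. The structures can stay as they are while the energy is taken again with other functionals and basis sets. Keeping the structures of the saddle point and of the minima on both sides as B3LYP-D3(BJ)/def2-SVP gave them, the barrier in electronic energy above the reactant at its lowest located minimum in the gas phase is 41.9 kcal/mol at B3LYP-D3(BJ)/def2-SVP, 43.2 kcal/mol at B3LYP-D3(BJ)/6-31G(d), 43.9 kcal/mol at M06-2X/6-311+G(d,p), 39.6 kcal/mol at PBE0-D3(BJ)/def2-SVP and 44.1 kcal/mol at ωB97M-V/def2-TZVP. Each entry can also be read as a shift from the level that produced the geometries. Set against B3LYP-D3(BJ)/def2-SVP, B3LYP-D3(BJ)/6-31G(d)//B3LYP-D3(BJ)/def2-SVP raises the barrier, counted from the reactant at its lowest located minimum, by 1.3 kcal/mol, both in electronic energy in the gas phase. Set against B3LYP-D3(BJ)/def2-SVP, M06-2X/6-311+G(d,p)//B3LYP-D3(BJ)/def2-SVP raises the barrier, counted from the reactant at its lowest located minimum, by 2.0 kcal/mol, both in electronic energy in the gas phase. The third comparison runs the other way: set against B3LYP-D3(BJ)/def2-SVP, PBE0-D3(BJ)/def2-SVP//B3LYP-D3(BJ)/def2-SVP lowers the barrier, counted from the reactant at its lowest located minimum, by 2.3 kcal/mol, both in electronic energy in the gas phase.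

Last comes the surrounding medium, with two solvents, each treated by two continuum models. Going from the gas phase to a conductor-like polarizable continuum model of acetonitrile at B3LYP-D3(BJ)/def2-SVP, in electronic energy, moves the barrier, counted from the reactant at its lowest located minimum, by 0.8 kcal/mol, which counts as about the same. With the second model of that solvent, going from the gas phase to the SMD (solvation model based on density) continuum model of acetonitrile at B3LYP-D3(BJ)/def2-SVP, in electronic energy, moves the barrier, counted from the reactant at its lowest located minimum, by 0.6 kcal/mol, which counts as about the same. For the other solvent, going from the gas phase to a conductor-like polarizable continuum model of toluene at B3LYP-D3(BJ)/def2-SVP, in electronic energy, moves the barrier, counted from the reactant at its lowest located minimum, by 0.4 kcal/mol, which counts as about the same. With its second model, going from the gas phase to the SMD (solvation model based on density) continuum model of toluene at B3LYP-D3(BJ)/def2-SVP, in electronic energy, moves the barrier, counted from the reactant at its lowest located minimum, by 0.3 kcal/mol, which counts as about the same.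

What remains is where the step leads. The path ends with a reaction energy of 2.3 kcal/mol in electronic energy between the minima at the two ends of the path at B3LYP-D3(BJ)/def2-SVP in the gas phase. The step closes with a reaction energy of 0.4 kcal/mol in electronic energy between the minima at the two ends of the path at ωB97M-V/def2-TZVP//B3LYP-D3(BJ)/def2-SVP in the gas phase.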